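The step `[CH:4]#[N+:1][NH-:6].COC[C:8](c1ccccc1)=[O:2]>>COC[C@@:8]1(c2ccccc2)[NH:6][N:1]=[CH:4][O:2]1` has to make two new bonds, C4-O2 and N6-C8. As drawn, from left to right, this step is a 1,3-dipolar cycloaddition of a nitrile imine to a carbonyl group.

In the drawing no bond is cut outright. O2-C8 drops to a single bond, and C4-N1 drops to a double bond. Partner A is `[CH:4]#[N+:1][NH-:6]`, which bears N1, C4 and N6, and partner B is `COC[C:8](=[O:2])c1ccccc1`, which bears O2 and C8. C8 carries a phenyl ring and a methoxymethyl group, C4 and N6 each carry one hydrogen, N1 holds the formal positive charge and N6 the formal negative one. Each new bond joins an end of partner A to an end of partner B: C4 meets O2, and N6 meets C8. So a five-membered ring closes, with two nitrogens, two carbons and one oxygen in it.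

How long are the two new bonds at the saddle point? The optimised structure has a single imaginary frequency of 394i cm-1. It holds the two pairs of atoms at 2.07 Å for C4-O2 and 2.18 Å for N6-C8 at the transition state. The path ends with C4-O2 at 1.36 Å at the product end of the path and N6-C8 at 1.49 Å.

By bond order is meant the Wiberg bond order in the IAO basis, by charge the IAO charge, at B3LYP-D3(BJ)/def2-SVP. How far has each new bond come at the saddle point? The bond order of C4-O2 at the transition state, 0.27, and that of N6-C8, 0.29, are about the same. On average the two forming bonds stand at 28% of their change in bond order at the transition state, and along the path the bonds change in one stage.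

How much of the old bonding is left at that point on C4-N1, O2-C8 and N1-N6? The saddle point holds C4-N1 with a bond order of 2.19 at the transition state, O2-C8 with a bond order of 1.53 and N1-N6 with a bond order of 1.39. Where does that place it between the separate molecules and the ring? This is an early transition state.

Which partner gives up electrons on the way there? Partner A has given up 0.15 e of charge at the transition state, and partner B has taken up 0.15 e of charge at the transition state. What about the carbon end of partner A? The calculation has -0.19 e on C4 at the reactant end of the path and -0.01 e on C4 at the transition state. How do the frontier orbitals of the two partners line up? The gap from the HOMO of partner B to the LUMO of partner A at B3LYP-D3(BJ)/def2-SVP, 6.0 eV, is larger than the gap from the HOMO of partner A to the LUMO of partner B at B3LYP-D3(BJ)/def2-SVP, 4.7 eV.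

How high is the climb? The level is ωB97M-V/def2-TZVP//B3LYP-D3(BJ)/def2-SVP in the gas phase, the energies are given in electronic energy with zero-point energy and a barrier is counted from the separated molecules, unless something else is named. For this step the calculation gives a 7.6 kcal/mol barrier at ωB97M-V/def2-TZVP//B3LYP-D3(BJ)/def2-SVP in the gas phase, in electronic energy with zero-point energy, above the separated molecules.

What does it cost to bend each partner into shape, and what comes back from their contact? The electronic distortion energy of partner B at B3LYP-D3(BJ)/def2-SVP in the gas phase, 6.4 kcal/mol, is smaller than that of partner A, 17.1 kcal/mol. The 17.1 kcal/mol of electronic energy to distort partner A, the 6.4 kcal/mol of electronic energy to distort partner B and the electronic interaction energy of -18.5 kcal/mol between them add up to the barrier of 5.0 kcal/mol in electronic energy above the separated molecules at B3LYP-D3(BJ)/def2-SVP in the gas phase.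

Where does the step end, once the ring is closed and relaxed? It ends with a reaction energy of -48.7 kcal/mol at ωB97M-V/def2-TZVP//B3LYP-D3(BJ)/def2-SVP in the gas phase, in electronic energy with zero-point energy, between the separate, relaxed molecules of the two sides.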